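Let us start at the reactant end, with `C=C(C)[C:5]1=[CH:4][CH:8]=[CH:3]C[CH2:1]1` drawn on the board and every bond still as drawn. We have a six-membered ring that carries an isopropenyl group on C5. Going round the ring from C5, we meet C4, then C8, then C3, then an unlabelled methylene carbon, then C1, which closes back onto C5. C5-C4 and C8-C3 are the two ring double bonds, with C4-C8 as the single bond between them. C1 is a saturated carbon, and one of its hydrogens is H1.

Now the product, `C=C(C)[C:5]1=[CH:1]C[CH2:3][CH:8]=[CH:4]1`. The former H1 sits on C3. To get there, H1-C1 breaks and H1-C3 forms. The ring pattern shifts with it: C1-C5 rises to a double bond, C5-C4 drops to a single bond, C4-C8 rises to a double bond, and C8-C3 drops to a single bond. The isopropenyl group is drawn the same on both sides. The whole change is `C=C(C)[C:5]1=[CH:4][CH:8]=[CH:3]C[CH2:1]1>>C=C(C)[C:5]1=[CH:1]C[CH2:3][CH:8]=[CH:4]1`.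

What do we want to know? How does the hydrogen travel from one carbon to the other: does it leave C1 and only then bind to C3, or do the two changes run side by side? Where on the path does the transition state lie? And how high is the climb?

Two conventions go on the board as we set off. For the bonds, by bond order is meant the Wiberg bond order in the IAO basis. For the energies, unless something else is named, an energy here is an electronic energy at B3LYP-D3(BJ)/def2-SVP in the gas phase, and a barrier is counted from the minimum at the reactant end of the path.

We walk the path from the reactant side and keep our eyes on H1 and its two carbon partners. Near the start of the stretch, at 8% of the stretch of the path in which the bonds change the electronic energy at B3LYP-D3(BJ)/def2-SVP in the gas phase is 22.4 kcal/mol above the minimum at the reactant end of the path, with H1-C3 at 1.98 Å (bond order 0.05), H1-C1 at 1.13 Å (0.86).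

Next we ask where the top of the path is. In the calculation, the transition state comes at 51% of the stretch of the path in which the bonds change. For its height, the path itself has a barrier in electronic energy above the minimum at the reactant end of the path at B3LYP-D3(BJ)/def2-SVP in the gas phase that comes to 45.6 kcal/mol. On the same geometries, the second method yields a barrier in electronic energy above the minimum at the reactant end of the path at ωB97M-V/def2-TZVP//B3LYP-D3(BJ)/def2-SVP in the gas phase that comes to 46.1 kcal/mol.

Beyond the top we look at the same three atoms again, and ask which carbon now holds the hydrogen. On the product side, at 71% of the stretch of the path in which the bonds change the electronic energy at B3LYP-D3(BJ)/def2-SVP in the gas phase is 37.4 kcal/mol above the minimum at the reactant end of the path, with H1-C3 at 1.27 Å (bond order 0.72), H1-C1 at 1.74 Å (0.17).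

That leaves the question of sequence for the two bonds to the hydrogen. The computed bond orders settle it: along the path H1-C1 and H1-C3 change together.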